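Trace the step `Fc1cc(F)cc(C[S:2][O:7][CH2:5][C:6]#[CH:1])c1>>Fc1cc(F)cc(C[S@:2]([CH:1]=[C:6]=[CH2:5])=[O:7])c1` from the reactant end of its path to the product end, and say where its transition state lies and how high it stands.

The reacting atoms form a ring of five: S2, O7, C5, C6 and C1. In the drawn reactant these atoms are a chain: S2 is bonded to O7, O7 to C5, C5 to C6, and C6 to C1 by a triple bond, with a hydrogen on C1. S2 also carries a benzyl group whose aromatic ring bears two fluorines, and that group is drawn alike on both sides. In the drawn product C1 is bonded to S2, and O7 has S2 as its only partner, drawn with a double bond. C1, C6 and C5 make up the allene, with double bonds C1-C6 and C6-C5. C5 is a methylene carbon on both sides, and C1 keeps its hydrogen, so no hydrogen moves. C1-S2 forms and C5-O7 breaks. C6-C5 rises to a double bond.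

The step drawn here, read from left to right, is a [2,3]-sigmatropic rearrangement of a propargylic sulfenate to an allenyl sulfoxide.

The atoms to follow along the path are C1 with S2 and C5 with O7. For all that comes now, barriers are counted from the minimum at the reactant end of the path; unless something else is named they are given in electronic energy, in the gas phase, at B3LYP-D3(BJ)/def2-SVP. In the same way, bond orders are Wiberg bond orders in the IAO basis and charges are IAO charges.

On the climb, C1-S2 and C5-O7 are the bonds to look at: 26% into the stretch of the path in which the bonds change, the electronic energy at B3LYP-D3(BJ)/def2-SVP in the gas phase stands at 17.3 kcal/mol above the minimum at the reactant end of the path; C1-S2 is 2.51 Å long (bond order 0.20), C5-O7 is 1.56 Å long (0.79).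

Where does the transition state lie? The transition state lies at 43% of the stretch of the path in which the bonds change.

How high does it stand? The calculation gives a barrier in electronic energy above the minimum at the reactant end of the path at B3LYP-D3(BJ)/def2-SVP in the gas phase that comes to 21.7 kcal/mol. Beside it stands a barrier in electronic energy above the minimum at the reactant end of the path at ωB97M-V/def2-TZVP//B3LYP-D3(BJ)/def2-SVP in the gas phase that comes to 24.1 kcal/mol.

How far have the bond changes come at the transition state? Judged by how far the bond changes have come at the transition state, 46% on average (under 40% early, over 60% late), the transition state is central; the per cent of the stretch says where it lies on the way, which is another measure. The path runs in one stage.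

Then the atoms to read are again C1 with S2 and C5 with O7: 99% into the stretch of the path in which the bonds change, the electronic energy at B3LYP-D3(BJ)/def2-SVP in the gas phase stands at 7.6 kcal/mol above the minimum at the reactant end of the path; C1-S2 is 1.87 Å long (bond order 0.78), C5-O7 is 2.74 Å long (0.05). At 99% of that stretch the path is not yet at its end: the energy there lies 5.3 kcal/mol above the minimum at the product end of the path. The step has a reaction energy in electronic energy between the minima at the two ends of the path at B3LYP-D3(BJ)/def2-SVP in the gas phase that comes to 2.3 kcal/mol. A basis as small as def2-SVP describes oxidised sulfur poorly. B3LYP-D3(BJ)/def2-SVP puts this step's reaction energy too high: on the same geometries ωB97M-V/def2-TZVP gives -4.5 kcal/mol. In electronic energy the step is therefore downhill, not uphill.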